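Let us begin where the forecaster began, with nothing but the two drawn structures. The forecaster saw a substitution at a saturated carbon next to a vinyl group. It pictured the oxygen anion coming in opposite the fluorine, with the old bond expected to give way in the same step.

Before we go on we fix the names: partner A is `CC(C)(C)[O-:1]`, which bears O1, and partner B is `C=C[CH2:4][F:8]`, which bears C4 and F8. The drawn change is plain. O1-C4 forms and C4-F8 breaks, and a free fluoride anion is left beside the new ether.

How did the forecaster weigh things for the barrier? It reasoned that the alkoxide is a strong nucleophile, but that its three methyl groups would hamper the approach and push the barrier up. It thought that fluoride would be a poor leaving group, since the bond to carbon was thought to be short and strong. The forecaster argued that this should push the barrier up again. Against that, it expected the neighbouring vinyl group to stabilise the carbon at the saddle point and so bring the barrier down. It also assumed that the polar medium would leave little attraction in the complex of the two partners, so that counting from that complex would change little.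

For the geometry, the forecaster expected the breaking bond to be stretched beyond its normal length, while the forming bond should still be long. For the position, it reasoned that a poor leaving group would demand bond breaking and shift the saddle point toward the products, whereas the vinyl group should work the other way. It weighed the two and guessed a central transition state.

Now we turn to the optimised structures, and we start with geometry. On the oxygen side, the saddle point shows an O1-C4 distance of 2.18 Å at the transition state, and the finished ether has an O1-C4 distance of 1.42 Å at the product end of the path. The blind forecast of 2.05 Å for O1-C4 at the transition state was 0.13 Å too short, which counts as a hit.

On the fluorine side, we start from a C4-F8 distance of 1.43 Å at the reactant end of the path and arrive at a C4-F8 distance of 1.81 Å at the transition state. For this second length, the forecast of 1.85 Å for C4-F8 was 0.04 Å too long, which counts as a hit.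

The saddle point itself carries a single imaginary frequency of 524i cm-1. Within that motion, of the stretching of the two forming and breaking bonds in the imaginary mode, O1-C4 makes up 42%, and of the stretching of the two forming and breaking bonds in the imaginary mode, C4-F8 makes up 58%.

Next we ask how high the saddle point lies. A word on conventions: what follows is electronic energy at ωB97M-V/def2-TZVP on geometries from B3LYP-D3(BJ)/ma-def2-SVP (with p functions on hydrogen) in a conductor-like polarizable continuum model of acetonitrile wherever nothing else is named, with each barrier counted from the complex of the two partners; the geometries were optimised in that medium too. The functionals spread out when we set them side by side: the barrier in electronic energy above the complex of the two partners in a conductor-like polarizable continuum model of acetonitrile, always with the saddle point and the minima on both sides as optimised at B3LYP-D3(BJ)/ma-def2-SVP (with p functions on hydrogen), comes to 14.9 kcal/mol at B3LYP-D3(BJ)/ma-def2-SVP (with p functions on hydrogen), 15.0 kcal/mol at B3LYP-D3(BJ)/def2-TZVP, 21.5 kcal/mol at M06-2X/def2-TZVP, 19.7 kcal/mol at ωB97X-D/def2-TZVP and 18.9 kcal/mol at ωB97M-V/def2-TZVP. On the height of the climb, the blind forecast of 23.0 kcal/mol for the barrier in electronic energy above the complex of the two partners at ωB97M-V/def2-TZVP//B3LYP-D3(BJ)/ma-def2-SVP (with p functions on hydrogen) in a conductor-like polarizable continuum model of acetonitrile was 4.1 kcal/mol too high. At the far end of the path we find a reaction energy of -24.0 kcal/mol in electronic energy between the minima at the two ends of the path at ωB97M-V/def2-TZVP//B3LYP-D3(BJ)/ma-def2-SVP (with p functions on hydrogen) in a conductor-like polarizable continuum model of acetonitrile.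

What remains is the electronic look of the saddle point. For the bookkeeping, charges are IAO charges and bond orders are Wiberg bond orders in the IAO basis, at B3LYP-D3(BJ)/ma-def2-SVP (with p functions on hydrogen). The two partial bonds appear as an O1-C4 bond order of 0.30 at the transition state and a C4-F8 bond order of 0.43. Put as progress, O1-C4 stands at 29% of its change in bond order, and C4-F8 stands at 48% of its change in bond order. Averaged, the two forming and breaking bonds have made 39% of their change in bond order on average. The charges can be followed atom by atom. We have O1 with a charge of -0.98 e at the reactant end of the path and then O1 with a charge of -0.81 e at the transition state. At the other end we have F8 with a charge of -0.39 e at the reactant end of the path and then F8 with a charge of -0.67 e at the transition state. Between the molecules, partner A has given up 0.28 e of charge at the transition state. As to where on the path this saddle point sits, the blind forecast that the transition state would be central does not hold: the transition state is early.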